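Before any numbers, I look at what hangs on each reacting atom. In `CCC[C:2]#[N+:3][S-:4]` the chain runs C2, N3, S4: C2 carries the propyl group, N3 sits in the middle with a formal plus charge, and S4 is the bare end with a formal minus charge. In `c1cc([CH:9]=[CH2:1])cs1` the two alkene carbons look different: C1 is a plain methylene end, while C9 carries one hydrogen and the thienyl ring. The two possible products, `CCCC1=NS[C@H](c2ccsc2)C1` and `CCCC1=NSC[C@@H]1c1ccsc1`, each hold one new five-membered ring.

The fork lies in which alkene carbon goes to which end of the chain. On the substituted carbon at sulfur path, `CCC[C:2]#[N+:3][S-:4].c1cc([CH:9]=[CH2:1])cs1>>CCC[C:2]1=[N:3][S:4][C@H:9](c2ccsc2)[CH2:1]1`, C2-C1 forms and S4-C9 forms. That puts the thienyl ring on the ring carbon next to sulfur, with C1 between C9 and C2. On the substituted carbon at carbon path, `CCC[C:2]#[N+:3][S-:4].c1cc([CH:9]=[CH2:1])cs1>>CCC[C:2]1=[N:3][S:4][CH2:1][C@@H:9]1c1ccsc1`, C2-C9 forms and S4-C1 forms. That puts the thienyl ring on the ring carbon bonded to the propyl-bearing C2, with C1 next to sulfur. On both paths C1-C9 drops to a single bond, and C2-N3 goes from the triple bond drawn to a double bond.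

The forecaster reasoned that S4 would be the softer, more nucleophilic end of the chain. It reasoned that C1 would carry the largest orbital coefficient on the alkene, and that the best orbital match would join C2 to C1 and S4 to C9. The forecaster thought that the bond to C9 would form late, and that the thienyl ring would support the partial positive or radical character left on C9. The forecaster argued that the propyl group and the thienyl ring would get in each other's way if C2 attacked C9. The forecaster judged that the thienyl ring would help only in part, and that this kind of chain would choose between the two alkene ends with limited force. The forecaster expected that the substituted carbon at sulfur path would have the lower barrier, and that a gap of definite size would separate the two paths.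

What follows is electronic energy at ωB97M-V/def2-TZVP on geometries from B3LYP-D3(BJ)/def2-SVP in the gas phase wherever nothing else is named, with each barrier counted from the separated molecules. The blind forecast that the substituted carbon at sulfur path would have the lower barrier does not hold: the barrier in electronic energy above the separated molecules at ωB97M-V/def2-TZVP//B3LYP-D3(BJ)/def2-SVP in the gas phase on the substituted carbon at sulfur path, 9.0 kcal/mol, is higher than that on the substituted carbon at carbon path, 5.9 kcal/mol. On the size of the gap, the blind forecast of 2.0 kcal/mol for the gap by which the substituted carbon at sulfur path would lie below the other, both barriers taken in electronic energy above the separated molecules at ωB97M-V/def2-TZVP//B3LYP-D3(BJ)/def2-SVP in the gas phase, came out 5.1 kcal/mol too large.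

What do the two saddle points look like? To say how far the bonds have come, I need a measure: the bond orders are of Wiberg's kind, in the IAO basis, at B3LYP-D3(BJ)/def2-SVP. The optimised structure on the substituted carbon at sulfur path has lengths of 2.19 Å for C2-C1 and 2.92 Å for S4-C9 at the transition state of the substituted carbon at sulfur path. At this point the two forming bonds have made 26% of their change in bond order on average. The other path brings C2 towards C9 and S4 towards C1, and its saddle point has lengths of 2.25 Å for C2-C9 and 2.62 Å for S4-C1 at the transition state of the substituted carbon at carbon path. Here the two forming bonds have made 31% of their change in bond order on average. At the transition state of the substituted carbon at carbon path, S4-C1 and C2-C9 are about equally far along. Both saddle points can also be placed along their paths: the transition state is early in both paths.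

Setting the two paths side by side, the substituted carbon at carbon path is favoured over the substituted carbon at sulfur path, of the paths computed, and the barrier in electronic energy above the separated molecules at ωB97M-V/def2-TZVP//B3LYP-D3(BJ)/def2-SVP in the gas phase of the substituted carbon at sulfur path lies 3.1 kcal/mol above that of the substituted carbon at carbon path.

Where do the two saddle points part company? One measure of how the pair of forming bonds moves is the synchronicity: the synchronicity at the transition state of the substituted carbon at carbon path, 0.95, is larger than that at the transition state of the substituted carbon at sulfur path, 0.82. The products offer another comparison: the reaction energy in electronic energy between the separate, relaxed molecules of the two sides at ωB97M-V/def2-TZVP//B3LYP-D3(BJ)/def2-SVP in the gas phase on the substituted carbon at carbon path, -49.2 kcal/mol, and that on the substituted carbon at sulfur path, -48.7 kcal/mol, are about the same. Finally, the barrier in electronic energy above the separated molecules at B3LYP-D3(BJ)/def2-SVP in the gas phase on the substituted carbon at carbon path, 1.1 kcal/mol, is lower than that on the substituted carbon at sulfur path, 3.4 kcal/mol.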